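Which bonds have to be made and broken in `O=[S@@:8](c1cc(F)cc(F)c1)[O:9][CH2:1][C:3]#[CH:2]>>O=[S@:8](c1cc(F)cc(F)c1)([CH:2]=[C:3]=[CH2:1])=[O:9]`, and what barrier does this step have?

The step drawn here, read from left to right, is a [2,3] rearrangement of a propargyl sulfinate to an allenyl sulfone.

C2-S8 has to be made and C1-O9 has to be broken. In the reactant, S8 carries three groups: an oxygen drawn double, O9 by a single bond, and a phenyl ring with two fluorine atoms, each meta to S8. O9 is joined to C1, a methylene carbon, and C1 to C3, the inner carbon of a terminal alkyne whose end, C2, bears one hydrogen. In the product, S8 has four neighbours: the aryl carbon, C2, and two oxygens drawn double, one of them O9. C2 bears the sulfur and its hydrogen, C3 bears no hydrogen and stands between two double bonds, and C1 is a terminal methylene group. C3-C1 rises to a double bond, O9-S8 rises to a double bond, and C2-C3, drawn triple in the reactant, is drawn double in the product. At the saddle point the reacting atoms S8, O9, C1, C3 and C2 form a ring of five atoms.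

All barriers rest on electronic energies from B3LYP-D3(BJ)/def2-SVP; the zero of every barrier is the reactant at its lowest located minimum; a solvent model enters by single points alone, on the geometries optimised in the gas phase. This step has a barrier of 33.1 kcal/mol in the gas phase and one of 31.4 kcal/mol in a conductor-like polarizable continuum model of acetonitrile, a shift of -1.7 kcal/mol with the change of medium. In the class as counted, 79 steps, a median shift of -1.9 kcal/mol is found, and a span of -3.1 kcal/mol to -1.3 kcal/mol for eight of ten; this step belongs to those counted and lies within that span. Where a further step of this class comes in, the barrier in the gas phase less 1.9 kcal/mol serves as the estimate of the one in the conductor-like model of acetonitrile, in most cases within 1.2 kcal/mol, the span's greatest distance from the median; the margin is as wide as the shift scatters in the class and says nothing of a model's accuracy; the margin of this class is larger than half of its median shift (1.2 kcal/mol against 1.9 kcal/mol): in eight of ten counted steps the barrier shifts the same way, by -3.1 kcal/mol at one end and -1.3 kcal/mol at the other. With this step's own numbers the rule reads 33.1 kcal/mol less 1.9 kcal/mol, or 31.2 kcal/mol, while the conductor-like model of acetonitrile gives 31.4 kcal/mol; the gap, 0.2 kcal/mol, lies inside the margin; with nothing taken off the gap would be 1.7 kcal/mol.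

How often such an estimate holds was counted on some computed cases of the class; for further cases it may hold less often.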